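Let us start with what is drawn on the board. The reactant is `C/[CH:8]=[C:6](\C)[CH2:7][C:5](C)(C)[NH2:9]`. C5 carries two methyl groups, the amino nitrogen N9 and the methylene carbon C7. C7 is joined to C6, which carries a methyl group of its own and is doubly bonded to C8, and C8 bears a methyl group and one hydrogen. N9 holds H9. The products are `C[C:5](C)=[NH:9]` and `C[CH2:8][C:6](C)=[CH2:7]`. Reading one side against the other, C8-H9 forms, N9-H9 breaks and C5-C7 breaks. C5-N9 rises to a double bond, C7-C6 rises to a double bond, and C6-C8 drops to a single bond. The reacting atoms H9, N9, C5, C7, C6 and C8 close a ring of six atoms at the transition state.

What would one say from the structures alone? The forecaster pictured a single cyclic event with no intermediate and expected the path to run in one stage. The forecaster reasoned that positive character growing at C5 would be steadied by its two methyl groups and by the lone pair on nitrogen. It reasoned that the methyl group on C6 would steady whatever character develops on the three-carbon unit C7, C6, C8. The forecaster concluded that C5-C7 would be the easier bond to loosen, so it expected C5-C7 to change before N9-H9. The forecaster thought the hydrogen would stand partway between nitrogen and carbon at the saddle point, and it guessed a central transition state. As for the height, the forecaster judged an uncatalysed cleavage of a strong sigma bond to be demanding, and it thought the amine would be a middling source of hydrogen. It expected the stable imine to give some help.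

Now we walk the path, and we need conventions. For the energies, barriers are counted from the minimum at the reactant end of the path; unless something else is named they are given in electronic energy, in the gas phase, at B3LYP-D3(BJ)/def2-SVP. For the bonds, the charges are IAO charges and the bond orders are of Wiberg's kind, in the IAO basis.

We begin with the top of the climb. The path's own level gives a barrier of 41.4 kcal/mol in electronic energy above the minimum at the reactant end of the path at B3LYP-D3(BJ)/def2-SVP in the gas phase. On the same geometries the second level gives a barrier of 50.1 kcal/mol in electronic energy above the minimum at the reactant end of the path at ωB97M-V/def2-TZVP//B3LYP-D3(BJ)/def2-SVP in the gas phase. On the height, then: the blind forecast of 41.0 kcal/mol for the barrier in electronic energy above the minimum at the reactant end of the path at B3LYP-D3(BJ)/def2-SVP in the gas phase lies 0.4 kcal/mol under the calculated value and counts as a hit.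

Where does the saddle point lie? The transition state comes at 44% of the stretch of the path in which the bonds change. The blind forecast that the transition state would be central holds: judged by how far the bond changes have come, the transition state is central.

Let us look a little beyond it, at where H9 stands between its two partners and at how long C5-C7 has become: at 50% of the stretch of the path in which the bonds change the electronic energy at B3LYP-D3(BJ)/def2-SVP in the gas phase is 37.1 kcal/mol above the minimum at the reactant end of the path, with C8-H9 at 1.19 Å (bond order 0.66), N9-H9 at 1.51 Å (0.24), C5-C7 at 2.35 Å (0.19). The thing to keep an eye on from here is the gap between the two fragments and the distance from H9 back to nitrogen. Close to the product end, at 98% of that stretch the energy is 18.2 kcal/mol, with C8-H9 at 1.11 Å (bond order 0.87), N9-H9 at 1.94 Å (0.06), C5-C7 at 2.88 Å (0.02).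

How many stages does this walk have? The blind forecast that the path would run in one stage holds: the path runs in one stage.

What about the two bonds to H9? In the calculation, along the path N9-H9 and C8-H9 change together. That leaves the sequence of the carbon-carbon cleavage and the hydrogen's departure from nitrogen, where the blind forecast that C5-C7 would change before N9-H9 along the path stays open: the calculation does not settle it.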